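The bonds to be made and broken carry their atom labels in the reaction `CCO[C:4](=[O:9])[CH2:8][OH:3]>>CCO[C@@H:4]([OH:9])[CH:8]=[O:3]`. In this step, as in every member of its class, a carbon-hydrogen bond forms, a hydrogen-oxygen bond forms, a carbon-hydrogen bond breaks, a hydrogen-oxygen bond breaks, a carbon-oxygen single bond becomes a double bond and a carbon-oxygen double bond becomes a single bond; the members are steps that start from one molecule, all from two public data sets and recomputed here. The sorting looks at the changing bonds and at which of them share an atom, at nothing beyond in the molecule; the members hold up to 10 non-hydrogen atoms. The reactant, ethyl glycolate, is an ester. Its carbonyl carbon C4 bears the ethoxy group, the double bond to O9 and a single bond to C8. C8 is a methylene carbon: it carries H8, a second hydrogen and the hydroxyl oxygen O3, and O3 carries H3. Two hydrogens change their partners in this step. H8 sits on C8 in the reactant and on the neighbouring carbon C4 in the product: C8-H8 breaks and C4-H8 forms. H3 sits on O3 in the reactant and on the carbonyl oxygen O9 in the product: O3-H3 breaks and O9-H3 forms. C8-O3 rises to a double bond, and C4-O9 drops to a single bond. At the saddle point the reacting atoms C4, O9, H3, O3, C8 and H8 form a ring of six atoms. The product is a hemiacetal with an aldehyde group: C8 is the aldehyde carbon, with O3 as its carbonyl oxygen, and C4, now a stereocentre, bears the former H8, the ethoxy group and the new hydroxyl group on O9. The geometries come from B3LYP-D3(BJ)/def2-SVP; the barriers, electronic energies in the gas phase, count from the minimum at the reactant end of the path. This step's barrier reads 57.0 kcal/mol at B3LYP/def2-SVP and 56.8 kcal/mol at B3LYP-D3(BJ)/def2-SVP, a move by -0.2 kcal/mol. Over 80 steps of the class, computed alike, that change has a median of -0.5 kcal/mol; its middle eight tenths run from -1.2 kcal/mol to +0.1 kcal/mol: this step lies inside that span. In the median the class hardly moves, by -0.5 kcal/mol: what matters is the allowance; for a next step of this class computed alike, add the class's median to its barrier at B3LYP/def2-SVP and allow 0.7 kcal/mol either way for the barrier at B3LYP-D3(BJ)/def2-SVP: eight of ten or more of the counted steps lay inside. Taken as it is, this step's barrier at B3LYP/def2-SVP misses the one at B3LYP-D3(BJ)/def2-SVP by 0.2 kcal/mol; with the median added the sum reads 56.5 kcal/mol and misses by 0.3 kcal/mol: within the allowance; here the barrier at B3LYP/def2-SVP taken as it is lies nearer than the sum. This step belongs to the 80 steps counted.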